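A: Take the step as drawn: `CC(=O)c1ccc([C:7]#[N+:9][N-:3]/[CH:5]=[CH:6]/C)cc1>>CC(=O)c1ccc([C:7]2=[N:9][N:3]=[CH:5][C@H:6]2C)cc1`. The benzene ring on C7 carries an acetyl group para to C7, and C6 carries a methyl group and one hydrogen.

B: And what links those two carbons?

A: C7 is triple-bonded to N9, which has the positive formal charge. N9 is bonded to N3, which has the negative one, and N3 to C5. C5 is double-bonded to C6.

B: What has changed on the right side?

A: C7-C6 is a new bond. C7-N9 drops to a double bond, C5-C6 drops to a single bond and N3-C5 rises to a double bond. The product holds a five-membered ring. The step drawn here, read from left to right, is a 1,5-electrocyclisation of an N-vinyl nitrile imine.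

B: How high is the climb to the saddle point? And how many numbers can stand for that one climb?

A: Start from the convention. Unless something else is named, barriers are counted from the reactant at its lowest located minimum and given in electronic energy, in the gas phase, at ωB97M-V/def2-TZVP//B3LYP-D3(BJ)/def2-SVP. The calculation puts the step at a barrier of 13.3 kcal/mol in electronic energy above the reactant at its lowest located minimum at ωB97M-V/def2-TZVP//B3LYP-D3(BJ)/def2-SVP in the gas phase.

B: Add the zero-point energy.

A: That gives the step a barrier of 12.6 kcal/mol in electronic energy with zero-point energy above the reactant at its lowest located minimum at ωB97M-V/def2-TZVP//B3LYP-D3(BJ)/def2-SVP in the gas phase.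

B: Enthalpy next?

A: Here the step shows a barrier of 12.0 kcal/mol in enthalpy above the reactant at its lowest located minimum at ωB97M-V/def2-TZVP//B3LYP-D3(BJ)/def2-SVP in the gas phase.

B: And free energy, with every vibration treated as harmonic?

A: The step then carries a barrier of 13.8 kcal/mol in free energy (harmonic, 1 atm) above the reactant at its lowest located minimum at ωB97M-V/def2-TZVP//B3LYP-D3(BJ)/def2-SVP in the gas phase.

B: What is the treatment of low modes after Grimme?

A: It gives each vibration an entropy between that of a harmonic oscillator and that of a free rotor, the softer the vibration the closer to the rotor, and it leaves zero-point energy and enthalpy harmonic. Under it the step has a barrier of 13.5 kcal/mol in free energy (low modes after Grimme, 1 atm) above the reactant at its lowest located minimum at ωB97M-V/def2-TZVP//B3LYP-D3(BJ)/def2-SVP in the gas phase.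

B: Now the standard state.

A: Changing it, the harmonic treatment brings a barrier of 13.8 kcal/mol in free energy (harmonic, 1 M) above the reactant at its lowest located minimum at ωB97M-V/def2-TZVP//B3LYP-D3(BJ)/def2-SVP in the gas phase. With low modes after Grimme, the same change brings a barrier of 13.5 kcal/mol in free energy (low modes after Grimme, 1 M) above the reactant at its lowest located minimum at ωB97M-V/def2-TZVP//B3LYP-D3(BJ)/def2-SVP in the gas phase.

B: Keep the geometries and change the level. What comes out?

A: On the geometries optimised at B3LYP-D3(BJ)/def2-SVP, the saddle point's and those of the minima on both sides, the barrier in electronic energy above the reactant at its lowest located minimum in the gas phase comes to 18.2 kcal/mol at B3LYP-D3(BJ)/def2-SVP, 15.2 kcal/mol at B3LYP-D3(BJ)/6-31G(d), 16.9 kcal/mol at B3LYP-D3(BJ)/def2-TZVP, 18.9 kcal/mol at M06-2X/def2-TZVP and 13.3 kcal/mol at ωB97M-V/def2-TZVP.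

B: And each shift against the level of the geometries?

A: Taking the levels in turn, from B3LYP-D3(BJ)/def2-SVP to B3LYP-D3(BJ)/6-31G(d)//B3LYP-D3(BJ)/def2-SVP the barrier, counted from the reactant at its lowest located minimum, falls by 3.0 kcal/mol; both barriers are in electronic energy in the gas phase. Next, from B3LYP-D3(BJ)/def2-SVP to B3LYP-D3(BJ)/def2-TZVP//B3LYP-D3(BJ)/def2-SVP the barrier, counted from the reactant at its lowest located minimum, falls by 1.3 kcal/mol; both barriers are in electronic energy in the gas phase. Last, from B3LYP-D3(BJ)/def2-SVP to M06-2X/def2-TZVP//B3LYP-D3(BJ)/def2-SVP the barrier, counted from the reactant at its lowest located minimum, moves by 0.7 kcal/mol: the two values count as about the same; both barriers are in electronic energy in the gas phase.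

B: Where does the step lead?

A: The step ends with a -49.4 kcal/mol reaction energy in electronic energy between the minima at the two ends of the path at ωB97M-V/def2-TZVP//B3LYP-D3(BJ)/def2-SVP in the gas phase. It also has a -35.7 kcal/mol reaction energy in electronic energy between the minima at the two ends of the path at B3LYP-D3(BJ)/def2-SVP in the gas phase.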